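`O=[C:6]1[O:5][CH2:1][C@@H:8]1O`

Notes to self on the ring of four atoms in which everything changes: C1, O5, C6 and C8. In the reactant `O=[C:6]1[O:5][CH2:1][C@@H:8]1O` these four atoms are the whole ring of the lactone. C6 carries the carbonyl oxygen outside the ring, C8 carries the hydroxyl group, C1 is the methylene carbon, and O5 links C1 to C6. The full step is `O=[C:6]1[O:5][CH2:1][C@@H:8]1O>>[O:5]=[CH2:1].O=[C:6]=[CH:8]O`.

Reading the structures forward: C8-C1 breaks and O5-C6 breaks, two opposite sides of the square. The two sides that stay are the ones that hold the fragments. C1-O5 rises to a double bond and leaves as `C=O`. C8-C6 rises to a double bond, and with the carbonyl oxygen still on C6 this gives `O=C=CO`. At the saddle point the reacting atoms form a ring of four atoms. One molecule goes in, two come out.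

The saddle point and the minima on both sides of it were optimised at B3LYP-D3(BJ)/def2-SVP in the gas phase. The remaining levels are single points on those geometries. Open questions for this page: how high is the barrier at the geometry's own level? What does each of the remaining levels give for it? How far does each number stand from the home value?

Convention before any energy: barriers are counted from the minimum at the reactant end of the path; unless something else is named they are given in electronic energy, in the gas phase, at B3LYP-D3(BJ)/def2-SVP.

Barriers, home level at the front of the list: on the geometries optimised at B3LYP-D3(BJ)/def2-SVP, the saddle point's and those of the minima on both sides, the barrier in electronic energy above the minimum at the reactant end of the path in the gas phase comes to 54.6 kcal/mol at B3LYP-D3(BJ)/def2-SVP, 55.0 kcal/mol at B3LYP/def2-SVP, 60.4 kcal/mol at M06-2X/def2-TZVP and 60.5 kcal/mol at ωB97M-V/def2-TZVP.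

Reaction energies get their own paragraph. The home level yields a 38.0 kcal/mol reaction energy in electronic energy between the minima at the two ends of the path at B3LYP-D3(BJ)/def2-SVP in the gas phase. Next in the list stands a 37.3 kcal/mol reaction energy in electronic energy between the minima at the two ends of the path at B3LYP/def2-SVP//B3LYP-D3(BJ)/def2-SVP in the gas phase. Then comes a 40.2 kcal/mol reaction energy in electronic energy between the minima at the two ends of the path at M06-2X/def2-TZVP//B3LYP-D3(BJ)/def2-SVP in the gas phase. The fourth entry is a 41.3 kcal/mol reaction energy in electronic energy between the minima at the two ends of the path at ωB97M-V/def2-TZVP//B3LYP-D3(BJ)/def2-SVP in the gas phase.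

Now the shifts against the home level, same order of levels. Going from B3LYP-D3(BJ)/def2-SVP to B3LYP/def2-SVP//B3LYP-D3(BJ)/def2-SVP, in electronic energy in the gas phase, moves the barrier, counted from the minimum at the reactant end of the path, by 0.4 kcal/mol, which counts as about the same. Going from B3LYP-D3(BJ)/def2-SVP to M06-2X/def2-TZVP//B3LYP-D3(BJ)/def2-SVP, in electronic energy in the gas phase, raises the barrier, counted from the minimum at the reactant end of the path, by 5.8 kcal/mol. Going from B3LYP-D3(BJ)/def2-SVP to ωB97M-V/def2-TZVP//B3LYP-D3(BJ)/def2-SVP, in electronic energy in the gas phase, raises the barrier, counted from the minimum at the reactant end of the path, by 5.9 kcal/mol.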